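We begin at the reactant end of the path, with both partners on the board and every bond as it is drawn on the left: `C/[N+:2]([CH2-:5])=[CH:4]/[C:3](C)=[O:7].COC(=O)C[C:10]#[CH:1]>>COC(=O)C[C:10]1=[CH:1][CH2:5][N:2](C)[C@@H:4]1[C:3](C)=[O:7]`. As drawn, from left to right, this step is a 1,3-dipolar cycloaddition of an azomethine ylide to an alkyne.

Let us read the left side atom by atom. On the ylide side, N2 carries a methyl group and is drawn with a plus sign. It is joined to C5, a methylene end drawn with a minus sign, and by a double bond to C4. C4 bears one hydrogen and the carbonyl carbon C3, and C3 holds O7 and another methyl group. On the alkyne side, C10 and C1 share a triple bond. C1 is the terminal carbon with its hydrogen, and C10 carries a methylene group that leads on to the methyl ester.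

Now the right side. Two bonds form, C4-C10 and C5-C1, and each joins one partner to the other. The product holds a five-membered ring. Walking round it, we pass N2, C4, C10, C1 and C5, and come back to N2. C10-C1 stands as a triple bond on the left and as a double bond on the right, and N2-C4 goes from a double bond to a single bond. C4 carries N2, C10, C3 and its hydrogen on the right.

What we want now is the path itself, and we fix our terms for it: energies are given in electronic energy at B3LYP-D3(BJ)/def2-SVP in the gas phase and a barrier is counted from the complex of the two partners, unless something else is named. The bond orders are of Wiberg's kind, in the IAO basis and the charges are IAO charges. The path runs in one stage.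

The pairs to watch are C4 with C10 and C5 with C1. In the calculation, the point at 1% of the stretch of the path in which the bonds change has an electronic energy at B3LYP-D3(BJ)/def2-SVP in the gas phase of 7.8 kcal/mol above the complex of the two partners, with 2.87 Å for C4-C10 (bond order 0.04), 2.68 Å for C5-C1 (0.06).

Where on this stretch does the transition state lie? The transition state comes at 30% of the stretch of the path in which the bonds change. How far have the two forming bonds come there? The two forming bonds have made 25% of their change in bond order at the transition state, on average: by that measure (under 40% early, over 60% late) it is early; where it lies on the way, in per cent of the stretch, is another measure. How high is that saddle point? The climb to it is a 13.3 kcal/mol barrier above the complex of the two partners, in electronic energy at B3LYP-D3(BJ)/def2-SVP in the gas phase, and beside it stands a 14.7 kcal/mol barrier above the complex of the two partners, in electronic energy at ωB97M-V/def2-TZVP//B3LYP-D3(BJ)/def2-SVP in the gas phase.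

Back to C4 with C10 and C5 with C1, at the other end of the stretch. The calculation has it that the point at 100% of the stretch of the path in which the bonds change has an electronic energy at B3LYP-D3(BJ)/def2-SVP in the gas phase of 44.0 kcal/mol below the complex of the two partners, with 1.60 Å for C4-C10 (bond order 0.92), 1.53 Å for C5-C1 (1.00). From the point at 100% of that stretch the energy has 9.1 kcal/mol yet to fall to the minimum at the product end of the path. The step has a -53.1 kcal/mol reaction energy between the minima at the two ends of the path, in electronic energy at B3LYP-D3(BJ)/def2-SVP in the gas phase.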